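The chloro member: `Cl[c:9]1o[cH:2][cH:5][cH:8]1.C1CC1[CH:4]=[O:3]>>Cl[C@@:9]12O[C@@H:2]([CH:5]=[CH:8]1)[C@@H:4](C1CC1)[O:3]2` The methoxy member: `CO[c:9]1o[cH:2][cH:5][cH:8]1.C1CC1[CH:4]=[O:3]>>CO[C@:9]12O[C@H:2]([CH:5]=[CH:8]1)[C@H:4](C1CC1)[O:3]2`

Read from left to right, both reactions drawn here are of one class: each is a hetero-Diels-Alder reaction of a diene with a heterodienophile. In both the chloro member and the methoxy member, the partner of the furan ring is the same aldehyde: its carbonyl carbon C4 carries a cyclopropyl ring and a hydrogen and is doubly bonded to O3. The furan carbons run C2, C5, C8, C9, and the ring oxygen links C2 to C9. These two carbons are the reacting ends of the diene. Two bonds form, C2-C4 and C9-O3, and no bond breaks. In the same step, C2-C5, C8-C9 and C4-O3 drop to single bonds, and C5-C8 rises to a double bond. The one group that is changed sits on C9: a chlorine atom in the chloro member, and a methoxy group attached through its oxygen in the methoxy member. This group stands directly on a reacting atom, the carbon that takes up the new bond to O3, and it stays there in the product. Each product is bicyclic, with C2 and C9 as bridgeheads joined by three bridges: the original ring oxygen, the alkene carbons C5 and C8, and the pair O3 and C4. The cyclopropyl ring remains on C4.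

No lower barrier is named where the two lie within 1.0 kcal/mol; both media use one set of geometries, optimised in the gas phase; for either member a barrier is the height above the separated molecules; all barriers here are electronic energies from one level, B3LYP-D3(BJ)/def2-SVP. For the chloro member the barrier in the gas phase is 26.1 kcal/mol, for the methoxy member it is 16.8 kcal/mol: the two lie 9.3 kcal/mol apart, and the methoxy member has the lower barrier. In a conductor-like polarizable continuum model of toluene the barrier is 26.0 kcal/mol for the chloro member and 17.3 kcal/mol for the methoxy member: the two lie 8.7 kcal/mol apart, and the methoxy member has the lower barrier. The barriers move by -0.1 kcal/mol for the chloro member and by +0.5 kcal/mol for the methoxy member between the gas phase and the conductor-like model of toluene: the gap (the methoxy member's barrier less the chloro member's) goes from -9.3 kcal/mol to -8.7 kcal/mol and so moves by 0.6 kcal/mol. For the 507 pairs counted in this class, which 515 reactions make up, 0.5 kcal/mol is the median size of a barrier's move and 0.3 kcal/mol that of a gap's; eight of ten gaps move by 0.7 kcal/mol or less; counted over the 355 pairs whose gap is called in the gas phase: the same order in the conductor-like model of toluene in 337, the other order in none, too close to call in 18; this pair is one of those counted. If a further pair of this class is in question, take the gap in the gas phase as the estimate of the gap in the conductor-like model of toluene, usually to within 0.7 kcal/mol; a barrier by itself moves by 0.5 kcal/mol in the median, more than a gap (0.3 kcal/mol) but less than twice as far; these numbers are on the change of medium alone, not on how true the continuum model is. With 0.6 kcal/mol, the move of this pair's gap lies within the allowance of 0.7 kcal/mol; and the order stands: the lower barrier is the methoxy member's in the gas phase and in the conductor-like model of toluene.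

How often such an estimate holds was counted on some computed cases of the class; for further cases it may hold less often.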